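Let us put the step on the board: `CCC/[CH:6]=[CH:7]/[CH2:8][B:1](C)C>>CCC[C@@H:6]([CH:7]=[CH2:8])[B:1](C)C`. The forecaster thought of the empty p orbital on the trivalent boron. It reasoned that this orbital should overlap with the pi system of the alkene. We pause on that thought and read the drawing with care. The step drawn here, read from left to right, is a 1,3-borotropic shift of an allylboron compound. In the reactant B1 sits on the methylene carbon C8, with two methyl groups as its other substituents. C8 is joined to C7, and C7 carries the double bond to C6, which bears the propyl chain. In the product B1 sits on C6, and the double bond lies between C7 and the chain end C8. So B1-C6 forms and B1-C8 breaks, C8-C7 rises to a double bond and C7-C6 drops to a single bond.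

The forecaster argued that bond breaking and bond making should run together through a cyclic arrangement of B1, C6, C7 and C8. It reasoned that no charge separation should be needed and that no bond should break completely before the new one would form. The forecaster concluded that a cyclic path and small methyl groups on boron should keep the barrier below what a true homolysis would require. For the geometry, the forecaster pictured boron bridging C6 and C8 at stretched distances. It expected B1-C6 to be marginally shorter than B1-C8 and both to be stretched beyond a normal boron-carbon single bond. The forecaster argued that the terminal alkene of the product should push the saddle point toward the product side. The forecaster judged the transition state central all the same, since the bridging geometry should lie close to midway.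

We take the lengths, then the bond orders, then the energy, and we write each one up where the question arises. The calculation locates a saddle point with a single imaginary frequency of 245i cm-1, and the path runs in one stage.

Start with the bond that breaks. The reactant has B1-C8 at 1.59 Å at the reactant end of the path, and the optimised saddle point has B1-C8 at 1.91 Å at the transition state. The forecast of 2.25 Å for B1-C8 was 0.34 Å too long.

Next comes the bond that forms. The product has B1-C6 at 1.59 Å at the product end of the path, and the saddle point carries B1-C6 at 1.76 Å at the transition state. The forecast of 2.15 Å for B1-C6 was 0.39 Å too long. B1-C8 at the transition state, 1.91 Å, is longer than B1-C6, 1.76 Å.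

How far have the bonds come at that point? Bond orders are Wiberg bond orders in the IAO basis and charges are IAO charges, at B3LYP-D3(BJ)/def2-SVP. The saddle point carries a B1-C6 bond order of 0.64 at the transition state and a B1-C8 bond order of 0.53. Within the carbon frame we write down a C8-C7 bond order of 1.35 and a C7-C6 bond order of 1.20. B1-C6 has made 66% of its change in bond order, and B1-C8 has made 48% of its change in bond order. B1-C6 is further along than B1-C8 at the transition state. The two forming and breaking bonds have made 57% of their change in bond order on average at the transition state. The blind forecast that the transition state would be central holds: the saddle point is central.

That leaves the energy, the last column on our board. Unless something else is named, an energy here is an electronic energy at ωB97M-V/def2-TZVP on geometries from B3LYP-D3(BJ)/def2-SVP in the gas phase, and a barrier is counted from the minimum at the reactant end of the path. Between the two ends, the calculation gives a reaction energy of 2.4 kcal/mol in electronic energy between the minima at the two ends of the path at ωB97M-V/def2-TZVP//B3LYP-D3(BJ)/def2-SVP in the gas phase. What does a continuum medium do to the climb? Going from the gas phase to the SMD (solvation model based on density) continuum model of acetonitrile at B3LYP-D3(BJ)/def2-SVP, in electronic energy, moves the barrier, counted from the reactant at its lowest located minimum, by 0.2 kcal/mol, which counts as about the same. How high is the climb itself? On the geometries optimised at B3LYP-D3(BJ)/def2-SVP, the saddle point's and those of the minima on both sides, the barrier in electronic energy above the minimum at the reactant end of the path in the gas phase comes to 14.9 kcal/mol at B3LYP-D3(BJ)/def2-SVP, 15.0 kcal/mol at B3LYP-D3(BJ)/6-31G(d), 16.7 kcal/mol at B3LYP-D3(BJ)/def2-TZVP, 9.7 kcal/mol at M06-2X/6-31G(d) and 12.4 kcal/mol at ωB97M-V/def2-TZVP. The blind forecast of 16.0 kcal/mol for the barrier in electronic energy above the minimum at the reactant end of the path at ωB97M-V/def2-TZVP//B3LYP-D3(BJ)/def2-SVP in the gas phase was 3.6 kcal/mol too high.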